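Which bonds have to break, and which change their order, when this reaction runs: `N#C[C:7]1=[C:8](C#N)[C@@:2]2(c3ccoc3)[CH:3]=[CH:10][C@@H:11]1[CH2:5][CH2:1]2>>N#C[c:7]1[c:8](C#N)[c:2](-c2ccoc2)[cH:3][cH:10][cH:11]1.[CH2:5]=[CH2:1]`?

As drawn, from left to right, this step is a retro-Diels-Alder loss of an alkene from a bicyclooctadiene to an arene.

Two bonds have to break, C2-C1 and C11-C5, and no bond is drawn between two atoms that were unbonded in the reactant. Look at what these two bonds hold. C2 and C11 are the bridgeheads of the reactant, and three bridges of two carbons each link them. One bridge is C8 and C7, joined by a double bond. Another is C3 and C10, also joined by a double bond. The third is C1 and C5, two methylene carbons joined by a single bond, and C2-C1 and C11-C5 are what tie this bridge to the bridgeheads.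

The substituents stand as follows. C7 and C8 each bear a cyano group. C2 bears a furyl group, attached through a ring carbon with no bond to oxygen. C11, C3 and C10 each bear one hydrogen. The furan ring and the two cyano groups hold no bond that changes.

With C2-C1 and C11-C5 gone, C1 and C5 leave as ethene, and C5-C1 rises to a double bond. The other two bridges and the bridgeheads make up a six-membered ring. In that ring, C2-C8, C2-C3, C7-C11 and C11-C10, drawn as single bonds in the reactant, gain double-bond character, and C8-C7 and C10-C3, drawn as double bonds, become bonds of the new benzene ring. C2 and C11, each with four neighbours in the reactant, now have three.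

Counted from the reactant at its lowest located minimum: electronic energies, gas phase, geometries from B3LYP-D3(BJ)/def2-SVP throughout.

31.1 kcal/mol at M06-2X/def2-TZVP, 34.8 kcal/mol at ωB97M-V/def2-TZVP: this step's barrier moves by +3.7 kcal/mol between the two.

Eight of ten of the 112 steps of its class computed alike show a move between +2.9 kcal/mol and +3.5 kcal/mol, with a median of +3.2 kcal/mol: this step lies over the upper end of that span.

A next step of this class computed alike: its barrier at M06-2X/def2-TZVP plus the class's median, give or take 0.3 kcal/mol, is what to expect at ωB97M-V/def2-TZVP: it held in eight of ten or more of these steps.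

For this step the sum is 34.3 kcal/mol and the barrier at ωB97M-V/def2-TZVP 34.8 kcal/mol: 0.5 kcal/mol apart, outside the allowance; with nothing added the two barriers lie 3.7 kcal/mol apart; this step is one of the 112 steps counted.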